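The isopropyl member is drawn as `CC[C:5]#[N+:2][CH2-:3].CC(C)[C:6]#[CH:7]>>CC[C:5]1=[N:2][CH2:3][CH:7]=[C:6]1C(C)C`, and the ethoxy member as `CC[C:5]#[N+:2][CH2-:3].CCO[C:6]#[CH:7]>>CCO[C:6]1=[CH:7][CH2:3][N:2]=[C:5]1CC`. The two reactions drawn here belong to one class: read from left to right, each is a 1,3-dipolar cycloaddition of a nitrile ylide to an alkyne.

Both reactions start from the same nitrile ylide and involve the same reacting atoms. In this ylide the methylene end C3 carries the formal negative charge and is bonded to N2, which carries the formal positive charge; N2 is joined by a triple bond to C5, and C5 bears an ethyl group. The partner in each case is a terminal alkyne with the triple bond C6-C7, where C7 carries a hydrogen atom. Two bonds form: C5-C6 joins the ethyl-bearing carbon of the ylide to the substituted alkyne carbon, and C3-C7 joins the methylene end to the terminal alkyne carbon. No bond breaks as drawn, and C6-C7 drops to a double bond. The ring that closes holds five atoms: C5, N2, C3, C7 and C6. The one group that is changed sits on C6, an atom that gains a bond, next to C7: the isopropyl member has an isopropyl group there, attached through its central carbon, and the ethoxy member has an ethoxy group, attached through its oxygen. Each product is an uncharged ring with a double bond from N2 to C5, and it keeps the varied group on C6.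

The barriers are given at B3LYP-D3(BJ)/def2-SVP, in the gas phase, all of them; no lower barrier is named where the two lie within 1.0 kcal/mol; both members' barriers are counted from the separated molecules; the geometries come from B3LYP-D3(BJ)/def2-SVP for both kinds of energy, the harmonic frequencies from the same level; a free energy here means 298.15 K and an ideal gas at 1 atm for every molecule; at the saddle point the two molecules move as one: of two molecules' translation and rotation only one molecule's is left, and the free energy counts that loss where the electronic energy does not. The isopropyl member comes to a barrier of 5.8 kcal/mol in electronic energy, the ethoxy member to one of 4.5 kcal/mol: the ethoxy member has the lower barrier, by 1.3 kcal/mol. The barriers in free energy are 18.3 kcal/mol for the isopropyl member and 15.9 kcal/mol for the ethoxy member: the ethoxy member has the lower barrier, by 2.4 kcal/mol. The barriers move by +12.5 kcal/mol for the isopropyl member and by +11.4 kcal/mol for the ethoxy member between electronic energy and free energy; taken as the ethoxy member's barrier less the isopropyl member's, the gap is -1.3 kcal/mol in electronic energy and -2.4 kcal/mol in free energy, a move of 1.1 kcal/mol. Taking the counted pairs of the class together, 164 pairs of 191 reactions, a single barrier moves by a median of 12.4 kcal/mol, the gap of a pair by a median of 0.5 kcal/mol, signs left aside; eight of ten gaps stay within 1.1 kcal/mol; where the gap is called in electronic energy, in 113 pairs, the order holds in free energy in 100, turns in 1 and is too close to call in 12; this pair is among those counted. Should a further pair of this class come up, what the gap is in electronic energy serves as the estimate in free energy, and eight of ten stay within 1.1 kcal/mol of that; against a gap's 0.5 kcal/mol, a barrier's own median move is 12.4 kcal/mol: twice as much or more; how true the harmonic treatment is lies outside these numbers. For this pair the gap's move is 1.1 kcal/mol: within the 1.1 kcal/mol that covers eight cases of ten; the order of the two holds, with the ethoxy member the lower in electronic energy as in free energy.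

How often such an estimate holds was counted on some computed cases of the class; for further cases it may hold less often.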